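Bonds to make and break in `[CH3:1][OH:6].FC(F)[C:8](C(F)(F)F)=[O:9]>>[CH2:1]=[O:6].FC(F)[C@@H:8](C(F)(F)F)[OH:9]`: H1-C8 and H6-O9 form, H1-C1 and O6-H6 break. The step drawn here, read from left to right, is an uncatalysed transfer of two hydrogens from an alcohol to a carbonyl group.

The alcohol is methanol, `[CH3:1][OH:6]`. Its C1 carries three hydrogens, H1 among them, and is joined to O6, and O6 carries H6. The carbonyl partner is the ketone `[O:9]=[C:8](C(F)F)C(F)(F)F`. Its C8 is double-bonded to O9 and bears two carbon groups, a difluoromethyl group and a trifluoromethyl group. As drawn, C8 has no hydrogen on it, and O9 is joined to C8 alone. Neither molecule has a ring, and neither carries a formal charge.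

The two hydrogens go to different kinds of atom: H1 passes from carbon C1 to carbon C8, and H6 passes from oxygen O6 to oxygen O9. The other two hydrogens on C1 stay where they are. The difluoromethyl group keeps its hydrogen and its two fluorines, and the trifluoromethyl group keeps its three fluorines. Neither of these groups has a bond on the list of changes. C1-O6 rises to a double bond, and C8-O9 drops to a single bond.

The right-hand side has formaldehyde, `[CH2:1]=[O:6]`, and the secondary alcohol `[OH:9][C@@H:8](C(F)F)C(F)(F)F`. C1 now bears two hydrogens and O6 none, while O9 bears the former H6. C8 now bears the former H1, O9 and the two fluorinated groups: four different groups, a stereocentre, drawn as one enantiomer.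

Electronic energies in the gas phase, barriers from the separated molecules; both levels on geometries from B3LYP-D3(BJ)/def2-SVP. Between B3LYP/def2-SVP and B3LYP-D3(BJ)/def2-SVP this step's barrier moves by -4.4 kcal/mol: from 17.8 kcal/mol to 13.4 kcal/mol. Its class, 123 steps computed alike, has a median of -4.9 kcal/mol for that change, with eight of ten from -6.3 kcal/mol to -3.9 kcal/mol: this step lies inside that span. In eight of ten or more of these steps the class's median, added to the barrier at B3LYP/def2-SVP, gave the barrier at B3LYP-D3(BJ)/def2-SVP to within 1.4 kcal/mol: on a next step of the class computed alike allow for that much. For this step the sum is 12.9 kcal/mol and the barrier at B3LYP-D3(BJ)/def2-SVP 13.4 kcal/mol: 0.5 kcal/mol apart, within the allowance; without the median added the miss is 4.4 kcal/mol; this step is one of the 123 steps counted. B3LYP-D3(BJ)/def2-SVP puts this step's barrier too low: on the same geometries ωB97M-V/def2-TZVP gives 23.5 kcal/mol.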